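`CS[C:8](=[S:9])[O:3][C:4](C)(C)[CH2:6]CC#N>>CS[C:8]([SH:9])=[O:3].C[C:4](C)=[CH:6]CC#N`

`CS[C:8](=[S:9])[O:3][C:4](C)(C)[CH2:6]C1CC1>>CS[C:8]([SH:9])=[O:3].C[C:4](C)=[CH:6]C1CC1`

Each of the two reactions drawn here, read from left to right, is a Chugaev elimination.

What stays the same in both reactions is the reacting core. Each starting molecule is a xanthate ester: C8 carries a methylthio group, the thione sulfur S9 and the oxygen O3. O3 links C8 to C4, a tertiary carbon that bears two methyl groups and is bonded to C6, and C6 holds the hydrogen H6. In the cyanomethyl member and the cyclopropyl member alike, the H6-S9 bond forms, and the H6-C6 and C4-O3 bonds break. C6-C4 rises to a double bond, O3-C8 rises to a double bond, and C8-S9 drops to a single bond. At the transition state the reacting atoms form a ring of six atoms. The one group that is changed stands on C6, itself an atom that loses a bond. The cyanomethyl member has a methylene there that leads on to a cyano group, and the cyclopropyl member has a three-membered carbon ring joined directly. One product, common to both members, is a dithiocarbonate with the methylthio group, a carbonyl at C8 and a thiol sulfur at S9. The other is an alkene with two methyl groups on C4 and the changed group still on C6.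

The two barriers have the same kind of zero: the reactant at its lowest located minimum; no lower barrier is named where the two lie within 1.0 kcal/mol; the geometries come from B3LYP-D3(BJ)/def2-SVP for both kinds of energy, the harmonic frequencies from the same level; every barrier below is computed at B3LYP-D3(BJ)/def2-SVP in the gas phase; 298.15 K and 1 atm, ideal gas, are the conditions of the free energies.

The cyanomethyl member comes to a barrier of 28.7 kcal/mol in electronic energy, the cyclopropyl member to one of 26.8 kcal/mol; the gap is 1.9 kcal/mol, and the lower barrier is the cyclopropyl member's.

The barriers in free energy are 21.8 kcal/mol for the cyanomethyl member and 21.7 kcal/mol for the cyclopropyl member; at 0.1 kcal/mol apart the two are too close to call.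

Going from electronic energy to free energy, the barrier of the cyanomethyl member moves by -6.9 kcal/mol, that of the cyclopropyl member by -5.1 kcal/mol; the cyclopropyl member's barrier less the cyanomethyl member's makes a gap of -1.9 kcal/mol before the change and of -0.1 kcal/mol after, a move of 1.8 kcal/mol.

Taking the counted pairs of the class together, 119 pairs of 134 reactions, the sizes of the moves have these medians: 5.3 kcal/mol for a barrier, 0.7 kcal/mol for a gap; for eight of ten gaps the move is 1.5 kcal/mol or less; 86 of the pairs have a gap that is called in electronic energy: in free energy the order is kept in 69 of these, turned round in none and too close to call in 17; this pair is one of those counted.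

Turning to a further pair of the class, carry the gap over from electronic energy to free energy unchanged and allow 1.5 kcal/mol, which covers eight cases of ten; the barriers themselves move at least twice as far: 5.3 kcal/mol in the median against 0.7 kcal/mol; how true the harmonic treatment is lies outside these numbers.

This pair's own move of the gap, 1.8 kcal/mol, lies beyond the 1.5 kcal/mol that covers eight cases of ten; the order of the two is called in electronic energy and too close to call in free energy.

How often such an estimate holds was counted on some computed cases of the class; for further cases it may hold less often.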